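Student: If somebody sees only the drawn structures of this cycloaddition, how close can that person come to the barrier and to the lengths of the two new bonds at the transition state?

Tutor: Let us start with what the forecaster had at hand. It saw the two molecules, the product, the list of bonds that change, and the method to be used. It saw no energy, no distance, no bond order. In the terms used from here on, partner A is `[CH2:7]=[CH:9]/[CH:6]=[CH:1]/Cl`, which bears C1, C6, C7 and C9, and partner B is `O=C1[CH:4]=[CH:5]C(=O)C(Br)=C1`, which bears C4 and C5. Read the drawing with me. In partner A the chlorine stands on C1, and the chain runs from C1 through C6 and C9 to the methylene end C7. In partner B the bromine stands on the ring's other double bond, away from C4 and C5, and each of these two carbons is joined to a carbonyl carbon. C7-C4 forms and C1-C5 forms. That closes a new six-membered ring, which shares C4 and C5 with the ring of partner B.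

Now the reasoning from these structures alone. The forecaster reasoned that two carbonyl groups and a bromine should make the double bond of partner B a good acceptor. It thought that the chlorine would do little to activate partner A, so that the electronic match should be moderate. From this the forecaster expected a barrier in the middle range for additions of this kind. The forecaster assumed that much heat would be released, and it concluded that the transition state should be early, with both new bonds still long. On the two lengths, the forecaster argued that the two carbons of partner B would be much alike, so that any difference should come from partner A. It expected the bond at the chlorine-bearing carbon to be the longer one, and it expected the methylene end to come closer to its partner.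

Then to the optimised structure. At the saddle point the six reacting atoms form a ring, in the endo arrangement, and the path has a single stage. At the methylene end of partner A the geometry has a C7-C4 distance of 2.08 Å at the transition state. On this distance, the forecast of 2.22 Å for C7-C4 came out 0.14 Å too long, which counts as a hit. At the chlorine-bearing end the structure shows a C1-C5 distance of 2.38 Å. The forecast of 2.42 Å for C1-C5 came out 0.04 Å too long, which counts as a hit.

The next question is how far the bonds have come, and for that one convention is needed: bond orders are Wiberg bond orders in the IAO basis and charges are IAO charges, at B3LYP-D3(BJ)/def2-SVP. By that count, C7-C4 has made 44% of its change in bond order at the transition state, and C1-C5 has made 28% of its change in bond order. For the pair, on average the two forming bonds stand at 36% of their change in bond order. As to where the saddle point lies on the path, the blind forecast that the transition state would be early holds: the transition state is early.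

What remains is the height of the climb. A word on the convention before it: energies are given in enthalpy at ωB97M-V/def2-TZVP//B3LYP-D3(BJ)/def2-SVP in the gas phase, unless something else is named, and a barrier is counted from the separated molecules. Across the whole step the calculation finds a reaction energy in enthalpy between the separate, relaxed molecules of the two sides at ωB97M-V/def2-TZVP//B3LYP-D3(BJ)/def2-SVP in the gas phase that comes to -40.2 kcal/mol. For the climb itself it arrives at a barrier of 14.2 kcal/mol in enthalpy above the separated molecules at ωB97M-V/def2-TZVP//B3LYP-D3(BJ)/def2-SVP in the gas phase. Set against that number, the blind forecast of 17.5 kcal/mol for the barrier in enthalpy above the separated molecules at ωB97M-V/def2-TZVP//B3LYP-D3(BJ)/def2-SVP in the gas phase came out 3.3 kcal/mol too high.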